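How far apart do the chair and boat routes lie when this aryl-substituted allyl vinyl ether rearranges, and how do their two transition states compare?

Let us take it slowly and begin with the drawing, `COc1cccc(/[CH:5]=[CH:4]/[O:8][CH2:2][CH:9]=[CH2:6])c1`. C5 carries the meta-methoxyphenyl ring and is double-bonded to C4. C4 carries O8, and O8 carries the allyl chain: C2, then C9, then the terminal C6, with C9 double-bonded to C6. Apart from hydrogens, nothing else stands on these six atoms.

Now the reaction as drawn: `COc1cccc(/[CH:5]=[CH:4]/[O:8][CH2:2][CH:9]=[CH2:6])c1>>COc1cccc([C@H:5]([CH2:6][CH:9]=[CH2:2])[CH:4]=[O:8])c1`. C5-C6 forms and O8-C2 breaks in the same step. C4-O8 rises to a double bond and C2-C9 rises to a double bond, while C5-C4 drops to a single bond and C9-C6 drops to a single bond.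

Here is the fork. Both routes make and break the same bonds, and they go by the name of their shape. The reacting atoms form a ring of six atoms, a chair on one route and a boat on the other. As drawn, the chair route leads to `[CH2:2]=[CH:9][CH2:6][C@H:5]([CH:4]=[O:8])c1cccc(OC)c1` and the boat route to `[CH2:2]=[CH:9][CH2:6][C@@H:5]([CH:4]=[O:8])c1cccc(OC)c1`, but these two products are mirror images, and each route gives both from the achiral ether.

The forecaster reasoned that the trans vinyl part and the bare allyl part would force no group into an awkward position in either shape. It argued that the boat would eclipse its two halves and that this would be the main penalty. It thought that the aryl group on C5 would add a small bias in the same direction. The forecaster expected that the chair would lie clearly below the boat, by a margin typical of an open-chain ether with one aryl group.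

From here on, unless the sentence names something else, read every energy as electronic energy at ωB97M-V/def2-TZVP on geometries from B3LYP-D3(BJ)/def2-SVP in the gas phase and every barrier as measured from the reactant at its lowest located minimum. On the ordering of the two paths, the blind forecast that the chair path would have the lower barrier holds: the barrier in electronic energy above the reactant at its lowest located minimum at ωB97M-V/def2-TZVP//B3LYP-D3(BJ)/def2-SVP in the gas phase on the chair path, 31.2 kcal/mol, is lower than that on the boat path, 36.0 kcal/mol. The blind forecast of 4.0 kcal/mol for the gap by which the chair path would lie below the other, both barriers taken in electronic energy above the reactant at its lowest located minimum at ωB97M-V/def2-TZVP//B3LYP-D3(BJ)/def2-SVP in the gas phase, came out 0.8 kcal/mol too small, which counts as a hit.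

Next we follow each path to its saddle point. Bond orders are Wiberg bond orders in the IAO basis, at B3LYP-D3(BJ)/def2-SVP. Take the chair: the saddle point shows lengths of 2.38 Å for C5-C6 and 1.95 Å for O8-C2 at the chair transition state, and the two forming and breaking bonds have made 42% of their change in bond order on average. O8-C2 is further along than C5-C6 at the chair transition state, with a synchronicity of 0.66 at the chair transition state.

Now the boat. Its saddle point shows lengths of 2.46 Å for C5-C6 and 2.01 Å for O8-C2 at the boat transition state, and the two forming and breaking bonds have made 44% of their change in bond order on average. At the boat transition state, O8-C2 is further along than C5-C6, with a synchronicity of 0.58 at the boat transition state. The transition state is central in both paths.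

Between the two paths, the barrier in electronic energy above the reactant at its lowest located minimum at ωB97M-V/def2-TZVP//B3LYP-D3(BJ)/def2-SVP in the gas phase of the chair path lies 4.8 kcal/mol below that of the boat path. The chair path is favoured over the boat path, of the paths computed.

How do the two saddle points compare, one question at a time? As to the progress of the bonds, the mean share of their change in bond order that the two forming and breaking bonds have made at the boat transition state, 44%, and that at the chair transition state, 42%, are about the same. For the balance between the two bonds, the synchronicity at the boat transition state, 0.58, is smaller than that at the chair transition state, 0.66. On the breaking bond, O8-C2 at the chair transition state, 1.95 Å, is shorter than that bond at the boat transition state, 2.01 Å.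

And the C5-C6 distance at the transition state, does it go along with the barrier?

In this pair the lower barrier in electronic energy above the reactant at its lowest located minimum at ωB97M-V/def2-TZVP//B3LYP-D3(BJ)/def2-SVP in the gas phase goes with the shorter C5-C6 distance at the transition state.

Now the reaction energies. For the two products, the reaction energy in electronic energy between the reactant and the product, each at its lowest located minimum at ωB97M-V/def2-TZVP//B3LYP-D3(BJ)/def2-SVP in the gas phase on the boat path, -15.0 kcal/mol, and that on the chair path, -15.0 kcal/mol, are about the same. Finally, the barrier in electronic energy above the reactant at its lowest located minimum at B3LYP-D3(BJ)/def2-SVP in the gas phase on the boat path, 29.3 kcal/mol, is higher than that on the chair path, 25.9 kcal/mol.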